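`CC[C:4]#[N+:5][CH-:9][C:8](C)=[O:2]`

An ethyl group sits on C4 and a methyl group on C8 in the step as drawn, `CC[C:4]#[N+:5][CH-:9][C:8](C)=[O:2]>>CC[c:4]1[n:5][cH:9][c:8](C)[o:2]1`. As drawn, from left to right, this step is a ring closure of a C-acyl nitrile ylide to an oxazole. C4 carries a triple bond to N5, and N5 bears the formal positive charge. C9, the next atom along the chain, bears one hydrogen and the formal negative charge. C8 carries the doubly bonded oxygen O2. The product `CC[c:4]1[n:5][cH:9][c:8](C)[o:2]1` is a five-membered ring. C4-O2 is the new bond that closes it. C8-O2 drops to a single bond, and C9-C8 rises to a double bond. C4-N5, drawn triple on the left, is drawn double in the ring. No bond breaks as drawn.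

The drawing gives only the two ends, and a sceptic wants the point between them. How close do C4 and O2 have to come, how much of the new bond exists by then, and what has become of the neighbouring bonds?

The calculation locates a transition state with a single imaginary frequency of 137i cm-1. Its geometry has C4-O2 measuring 2.53 Å at the transition state, and the closed ring has C4-O2 measuring 1.36 Å at the product end of the path. Distance alone leaves the bonding open. Bond orders are Wiberg bond orders in the IAO basis and charges are IAO charges, at B3LYP-D3(BJ)/def2-SVP. How much of the new bond exists at this point? The structure carries a bond order of 0.17 for C4-O2 at the transition state, and C4-O2 stands at 9% of its change in bond order. And the three neighbouring bonds? Here the structure has a bond order of 1.21 for C9-C8, a bond order of 2.20 for C4-N5 and a bond order of 1.63 for C8-O2. Where between the two ends does that place the structure? This is an early transition state.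

How do the two atoms of the new bond stand in charge? The pair begins with O2 with a charge of -0.47 e at the reactant end of the path and C4 with a charge of 0.07 e. Then comes O2 with a charge of -0.49 e at the transition state, next to C4 with a charge of 0.15 e.

Now the height of the climb, which one method alone cannot vouch for. Energies are given in electronic energy at ωB97M-V/def2-TZVP//B3LYP-D3(BJ)/def2-SVP in the gas phase, unless something else is named, and a barrier is counted from the reactant at its lowest located minimum. The barrier in electronic energy above the reactant at its lowest located minimum in the gas phase, always with the saddle point and the minima on both sides as optimised at B3LYP-D3(BJ)/def2-SVP, comes to 1.6 kcal/mol at B3LYP-D3(BJ)/def2-SVP, 1.9 kcal/mol at M06-2X/6-311+G(d,p), 1.6 kcal/mol at PBE0-D3(BJ)/def2-TZVP, 1.5 kcal/mol at ωB97X-D/6-311+G(d,p) and 0.7 kcal/mol at ωB97M-V/def2-TZVP. Does a surrounding medium move that figure? Going from the gas phase to the SMD (solvation model based on density) continuum model of acetonitrile at B3LYP-D3(BJ)/def2-SVP, in electronic energy, raises the barrier, counted from the reactant at its lowest located minimum, by 1.2 kcal/mol. Going from the gas phase to the SMD (solvation model based on density) continuum model of toluene at B3LYP-D3(BJ)/def2-SVP, in electronic energy, moves the barrier, counted from the reactant at its lowest located minimum, by 1.0 kcal/mol, which counts as about the same.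

One question remains: where does the step end? The calculation assigns it a reaction energy of -48.1 kcal/mol in electronic energy between the separate, relaxed molecules of the two sides at ωB97M-V/def2-TZVP//B3LYP-D3(BJ)/def2-SVP in the gas phase.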